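`C#[C:4][CH2:7][C:5](=O)[O:3]C`

Student: What does this fragmentation of the ester look like, and how high is its barrier when the same structures are taken to other levels?

Tutor: Begin with the ring of atoms in which the bonds change. At the saddle point the reacting atoms O3, C4, C7 and C5 form a ring of four atoms. To see where it comes from, read the reactant `C#[C:4][CH2:7][C:5](=O)[O:3]C`. C7 is the methylene carbon. On one side it is joined to C4, the inner carbon of the alkyne, and on the other side to C5, the carbonyl carbon of the ester group. C5 in turn carries O3, the oxygen that holds the methyl group.

Now read the products, `O=[C:5]=[CH2:7]` and `C#[C:4][O:3]C`. In the second of them O3 is attached to C4, so O3-C4 forms. C7 has let go of the alkyne, so C7-C4 breaks. The methoxy oxygen has left the carbonyl carbon, so C5-O3 breaks. What remains of the ester is a piece of two carbons and one oxygen, in which C7-C5 rises to a double bond. The whole step is `C#[C:4][CH2:7][C:5](=O)[O:3]C>>O=[C:5]=[CH2:7].C#[C:4][O:3]C`. One bond forms and two bonds break, all within that small ring.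

Two things are open. How high is the saddle point above the reactant? And by how much does that number differ when other levels evaluate the same structures?

Before any energy, the convention: the level is B3LYP-D3(BJ)/def2-SVP in the gas phase and the energies are given in electronic energy, unless something else is named; a barrier is counted from the minimum at the reactant end of the path.

For the barriers themselves, keeping the structures of the saddle point and of the minima on both sides as B3LYP-D3(BJ)/def2-SVP gave them, the barrier in electronic energy above the minimum at the reactant end of the path in the gas phase is 87.4 kcal/mol at B3LYP-D3(BJ)/def2-SVP, 93.1 kcal/mol at M06-2X/def2-TZVP and 90.2 kcal/mol at ωB97M-V/def2-TZVP.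

The reaction energies come next, in the same order of levels. For the geometry's own level the calculation finds a 47.7 kcal/mol reaction energy in electronic energy between the minima at the two ends of the path at B3LYP-D3(BJ)/def2-SVP in the gas phase. The second level yields a 47.3 kcal/mol reaction energy in electronic energy between the minima at the two ends of the path at M06-2X/def2-TZVP//B3LYP-D3(BJ)/def2-SVP in the gas phase. The third comes out with a 48.5 kcal/mol reaction energy in electronic energy between the minima at the two ends of the path at ωB97M-V/def2-TZVP//B3LYP-D3(BJ)/def2-SVP in the gas phase.

That leaves the shifts of the barrier against the level of the geometry. For the second level, going from B3LYP-D3(BJ)/def2-SVP to M06-2X/def2-TZVP//B3LYP-D3(BJ)/def2-SVP, in electronic energy in the gas phase, raises the barrier, counted from the minimum at the reactant end of the path, by 5.7 kcal/mol. For the third level, going from B3LYP-D3(BJ)/def2-SVP to ωB97M-V/def2-TZVP//B3LYP-D3(BJ)/def2-SVP, in electronic energy in the gas phase, raises the barrier, counted from the minimum at the reactant end of the path, by 2.8 kcal/mol.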